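Which groups sit on or next to the reacting atoms can be read off the reaction as drawn: `O=c1o[cH:9][c:4](C(F)(F)F)[cH:1][cH:7]1.CN(C)C(=O)[C:5]#[CH:3]>>CN(C)C(=O)[C:5]1=[CH:3][C@@H:7]2C(=O)O[C@H:9]1[C:4](C(F)(F)F)=[CH:1]2`. As drawn, from left to right, this step is a Diels-Alder reaction of a 2-pyrone with an alkyne. The pyrone is a six-membered ring of five carbons and one oxygen, and its ring carbonyl carbon stands between the ring oxygen and C7. C7 and C1 are bonded to each other, and each bears one hydrogen. C4 carries the trifluoromethyl group. C9 bears one hydrogen and is bonded to the ring oxygen. The two reacting ends of the pyrone are thus C7, next to the ring carbonyl carbon, and C9, next to the ring oxygen. The alkyne has a terminal carbon, C3, with one hydrogen. Its other carbon, C5, carries the dimethylamide group through the amide carbonyl carbon, and the amide nitrogen bears two methyl groups. Two bonds form, C7-C3 and C9-C5, so the terminal alkyne carbon joins the pyrone at C7 and the amide-bearing carbon joins it at C9. C3-C5, a triple bond in the alkyne, is a double bond in the product. Within the pyrone ring, C7-C1 drops to a single bond, C4-C9 drops to a single bond, and C1-C4 rises to a double bond. The product is a bridged bicyclic lactone. Its new six-membered carbon ring runs through C7, C3, C5, C9, C4 and C1, and the lactone unit spans C7 and C9. Each of these two bridgehead carbons now has four single bonds and one hydrogen. On geometries from B3LYP-D3(BJ)/def2-SVP throughout: electronic energies in the gas phase, with barriers from the separated molecules. This step's barrier is 20.2 kcal/mol at M06-2X/def2-TZVP and 19.2 kcal/mol at ωB97M-V/def2-TZVP: it moves by -1.0 kcal/mol. That move has a median of -0.6 kcal/mol in its class (77 steps computed alike) and runs from -0.9 kcal/mol to +0.1 kcal/mol in eight of ten: this step lies under the lower end of that span. Add the class's median to a barrier at M06-2X/def2-TZVP: in eight of ten or more of these steps the sum lay within 0.7 kcal/mol of the barrier at ωB97M-V/def2-TZVP; on a next step of the class allow for as much. On this step itself 20.2 kcal/mol with the median added gives 19.6 kcal/mol, 0.4 kcal/mol from the 19.2 kcal/mol at ωB97M-V/def2-TZVP: within that allowance; that allowance is the span's longer side: a step can lie beyond the nearer end of the span and within the allowance; taken as it is, the barrier at M06-2X/def2-TZVP misses that at ωB97M-V/def2-TZVP by 1.0 kcal/mol; this step is one of the 77 steps counted.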